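The forecaster in this case could see the structures and the bonds that change; it could see no energy, no length and no other number of the calculation. The step is drawn as `c1c2n(c(NC(C)C)nc2c(C(=O)N(C)C)[c:9](c1Cl)[Cl:8])C1CCN(CC1)C(=O)c1ccc(cc1)C(C)(C)C.C[S-:7]>>CC(Nc1n(C2CCN(CC2)C(=O)c2ccc(C(C)(C)C)cc2)c2cc(Cl)[c:9](c(c2n1)C(N(C)C)=O)[S:7]C)C.[Cl-:8]`. The change drawn is an attack by an anion on a halogen-bearing aromatic carbon. The substrate has a benzene ring fused to an imidazole ring. C9 bears Cl8 and stands between the ring carbon that bears the dimethylamide group and the ring carbon that bears the second chlorine. The imidazole ring carries an isopropylamino group on its carbon between the two nitrogens, and one of those nitrogens bears a piperidine ring with a tert-butylbenzoyl group on its own nitrogen. The methanethiolate has its negative charge on S7. C9-S7 forms and C9-Cl8 breaks.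

The forecaster judged that the ring would give limited stabilisation to the incoming charge. It expected the fused imidazole with its amino group to donate electron density into the benzene ring. The forecaster thought that the neighbouring chlorine and the amide group would help mainly by induction. It reasoned that chloride should be a good leaving group and that the soft sulfur anion should be weakly basic. The forecaster concluded that no persistent addition intermediate should form, and that the step should be concerted with a single transition state. The forecaster argued that the carbon-sulfur bond should remain clearly longer than in a normal aryl sulfide at that transition state. It expected the loss of chloride to be advanced there, with C9-Cl8 clearly stretched. The forecaster assumed that contacts binding the thiolate to the substrate would add to the climb, and that the naked anion in the gas phase would lower it.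

The scale is gas-phase free energy (298 K and 1 atm, Grimme's treatment of low modes), from the partners' complex. The geometries and energies stem from a neural network potential named OrbMol v2. The calculation gives a barrier of 32.6 kcal/mol. The blind guess of 21.0 kcal/mol for the barrier ended up 11.6 kcal/mol too low. For the step as a whole, the computed figure is a reaction energy of -31.6 kcal/mol, from the first minimum to the last, the products staying together as one complex. The barrier counts from one arrangement and conformer of the partners, and a lower one may exist.

GFN2-xTB gave both the charges and the Wiberg bond orders. The two changing bonds appear as C9-S7 with a bond order of 0.38 in the transition state and C9-Cl8 with a bond order of 0.91. Between the partners, the substrate has taken up electron density at the transition state, and the methanethiolate has given up electron density at the saddle point. At the sulfur, the calculated geometries set C9-S7 at 1.77 Å at the end of the path beside C9-S7 measuring 2.36 Å at the saddle point. The guess of 2.20 Å for C9-S7 came out 0.16 Å too short. On the chlorine side stand C9-Cl8 at 1.74 Å at the reactant end and C9-Cl8 at 1.80 Å at the saddle. The guess of 2.10 Å for C9-Cl8 ended up 0.30 Å too long. The potential approximates ωB97M-V/def2-TZVPD. To match DFT on like steps, the energy of the saddle point was lowered by three tenths of a kcal/mol.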